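`CC(=O)O[C@H:3]1[C:2](=O)[C:6](C)=[C:4]1C`

C3 carries an acetoxy group and a hydrogen and stands next to the carbonyl carbon C2, while C4 and C6 each carry a methyl group, in `CC(=O)O[C@H:3]1[C:2](=O)[C:6](C)=[C:4]1C>>CC(=O)O/[CH:3]=[C:4](/C)[C:6](C)=[C:2]=O`. The drawn reactant is a four-membered carbocycle that holds a ketone and a ring double bond. The step drawn here, read from left to right, is an electrocyclic ring opening of a cyclobutenone to a vinylketene. C2-C3 breaks, C2-C6 rises to a double bond, C4-C3 rises to a double bond and C6-C4 drops to a single bond. On the right, C2 is the ketene carbon and C3 still bears the ester oxygen.

From the structures alone, the forecaster reasoned that opening the ring would assist the cleavage and that the developing ketene would cost energy. The forecaster expected the lone pair of the ester oxygen on C3 to mix with the breaking bond as that group rotates outward, but mistook the direction, since the drawn Z product, with the acetoxy group cis to C6, requires inward rotation. The methyl groups on C4 and C6 should donate weakly into the forming system. On the forecaster's premise of outward rotation, these effects should bring the barrier below that of an unsubstituted cyclobutenone. For the end point, the forecaster reasoned that opening the ring would roughly compensate for making the ketene. The open vinylketene was thought to sit above the closed reactant.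

For the energies, what follows is electronic energy at ωB97M-V/def2-TZVP on geometries from B3LYP-D3(BJ)/def2-SVP in the gas phase wherever nothing else is named, with each barrier counted from the reactant at its lowest located minimum. The calculation gives a barrier of 40.0 kcal/mol in electronic energy above the reactant at its lowest located minimum at ωB97M-V/def2-TZVP//B3LYP-D3(BJ)/def2-SVP in the gas phase. The blind forecast of 27.0 kcal/mol for the barrier in electronic energy above the reactant at its lowest located minimum at ωB97M-V/def2-TZVP//B3LYP-D3(BJ)/def2-SVP in the gas phase came out 13.0 kcal/mol too low.

The path also has a starting point of its own in the minimum at its reactant end. From that zero, the same saddle point carries a barrier of 39.0 kcal/mol in electronic energy above the minimum at the reactant end of the path at ωB97M-V/def2-TZVP//B3LYP-D3(BJ)/def2-SVP in the gas phase.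

The next question is what the choice of level does to the barrier. Keeping the structures of the saddle point and of the minima on both sides as B3LYP-D3(BJ)/def2-SVP gave them, the barrier in electronic energy above the reactant at its lowest located minimum in the gas phase is 36.0 kcal/mol at B3LYP-D3(BJ)/def2-SVP, 35.0 kcal/mol at B3LYP-D3(BJ)/def2-TZVP, 39.4 kcal/mol at M06-2X/6-311+G(d,p), 39.2 kcal/mol at M06-2X/def2-TZVP and 40.0 kcal/mol at ωB97M-V/def2-TZVP. Set against the level that supplied the geometries, in electronic energy in the gas phase, the change from B3LYP-D3(BJ)/def2-SVP to B3LYP-D3(BJ)/def2-TZVP//B3LYP-D3(BJ)/def2-SVP lowers the barrier, counted from the reactant at its lowest located minimum, by 1.1 kcal/mol. In electronic energy in the gas phase, the change from B3LYP-D3(BJ)/def2-SVP to M06-2X/6-311+G(d,p)//B3LYP-D3(BJ)/def2-SVP raises the barrier, counted from the reactant at its lowest located minimum, by 3.3 kcal/mol, and in electronic energy in the gas phase, the change from B3LYP-D3(BJ)/def2-SVP to M06-2X/def2-TZVP//B3LYP-D3(BJ)/def2-SVP raises the barrier, counted from the reactant at its lowest located minimum, by 3.1 kcal/mol.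

The step ends at the open vinylketene. The ring opening has a 4.6 kcal/mol reaction energy in electronic energy between the minima at the two ends of the path at ωB97M-V/def2-TZVP//B3LYP-D3(BJ)/def2-SVP in the gas phase. The same path shows a 0.8 kcal/mol reaction energy in electronic energy between the minima at the two ends of the path at B3LYP-D3(BJ)/def2-SVP in the gas phase. The two sides show a 5.6 kcal/mol reaction energy in electronic energy between the separate, relaxed molecules of the two sides at ωB97M-V/def2-TZVP//B3LYP-D3(BJ)/def2-SVP in the gas phase. The blind forecast of 5.0 kcal/mol for the reaction energy in electronic energy between the separate, relaxed molecules of the two sides at ωB97M-V/def2-TZVP//B3LYP-D3(BJ)/def2-SVP in the gas phase came out 0.6 kcal/mol too low, which counts as a hit.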